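Which bonds have to be made and broken in `C[NH:2][NH:5][C:3](C)(C)[CH2:6]C>>C/[N:2]=[NH+:5]/[C-:3](C)C.C[CH3:6]`, and how far is the barrier of this step corrected? C6-H2 has to be made, and C3-C6 and N2-H2 have to be broken. A carbon-hydrogen bond forms, a carbon-carbon bond breaks, a hydrogen-nitrogen bond breaks and a nitrogen-nitrogen single bond becomes a double bond: this pattern the step shares with the other members of its class, steps that start from one molecule, all from a public data set, all recomputed at one level. For the class it counts which bonds change and which of them share an atom, nothing else in the molecule; no member has more than 10 non-hydrogen atoms. The reactant `C[NH:2][NH:5][C:3](C)(C)[CH2:6]C` is an uncharged hydrazine. N2 carries a methyl group and H2, N5 carries one hydrogen, and a single bond joins N2 to N5. C3 is bonded to N5 and bears no hydrogen: its other three substituents are two methyl groups and an ethyl group. C6 is the methylene carbon of that ethyl group, with two hydrogens and a methyl group on it. Along the chain through N5 and C3, C6 stands three bonds from N2. Breaking C3-C6 takes the ethyl group off C3, and forming C6-H2 gives C6 a third hydrogen. Breaking N2-H2 removes the one hydrogen on N2. One product is ethane, `C[CH3:6]`, which holds the former H2 on C6. The other product, `C/[N:2]=[NH+:5]/[C-:3](C)C`, has a new nitrogen-nitrogen double bond: N2 bears the methyl group and no hydrogen, N5 bears a hydrogen and a formal positive charge, and C3 bears two methyl groups and a formal negative charge. The two barriers told here count from the minimum at the reactant end of the path; in this class one molecule passes through the saddle point; all at B3LYP-D3(BJ)/def2-SVP, geometries and harmonic frequencies too, as an ideal gas at 298.15 K and 1 atm. A Gibbs free energy of activation adds to the electronic barrier the changes in zero-point energy, thermal enthalpy and, times minus the temperature, entropy. This step has an electronic barrier of 62.6 kcal/mol; in free energy it stands at 56.7 kcal/mol: a correction of -5.9 kcal/mol. Taken alone the entropy term amounts to -0.9 kcal/mol; with one molecule, translation is kept and rotation nearly so, and what changes is vibration. -5.5 kcal/mol is the median correction over 51 of the class's steps, and -6.5 kcal/mol to -4.6 kcal/mol holds four in five of them; the step told here lies inside that range. For a further step of the class: its electronic barrier less 5.5 kcal/mol, margin 1.0 kcal/mol: enough in at least four of five counted steps. Tried on this step: 62.6 kcal/mol with 5.5 kcal/mol taken off comes to 57.1 kcal/mol; the calculation gives 56.7 kcal/mol: 0.4 kcal/mol off, inside the margin. On the same geometries the more reliable ωB97M-V/def2-TZVP gives this step an electronic barrier of 71.3 kcal/mol.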